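Start with what is drawn. In `C[C:10](Br)=[CH2:4]`, C10 carries a bromine and a methyl group and is doubly bonded to the methylene end C4, which carries only hydrogens. In `FC(F)(F)[C:9](=[O:2])[O:1][OH:3]`, O3 holds H3 and is bonded to O1; O1 is bonded to C9, and C9 carries the trifluoromethyl group and the carbonyl oxygen O2. The step as drawn is `C[C:10](Br)=[CH2:4].FC(F)(F)[C:9](=[O:2])[O:1][OH:3]>>C[C@@:10]1(Br)[CH2:4][O:3]1.FC(F)(F)[C:9]([OH:2])=[O:1]`. The step drawn here, read from left to right, is an epoxidation of an alkene by a peracid (the Prilezhaev reaction).

Compare the two sides atom by atom and trust only what the labels show. In `C[C@@:10]1(Br)[CH2:4][O:3]1`, O3 is bonded to both C4 and C10, and in `FC(F)(F)[C:9]([OH:2])=[O:1]`, the former H3 stands on O2 while O1 stays on C9. C4-O3, C10-O3 and H3-O2 form; O3-H3 and O3-O1 break. C4-C10 drops to a single bond, C9-O2 drops to a single bond, and O1-C9 rises to a double bond.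

For the bonds, one convention: by bond order is meant the Wiberg bond order in the IAO basis. For the heights, another: energies are given in electronic energy at B3LYP-D3(BJ)/def2-SVP in the gas phase, unless something else is named, and a barrier is counted from the complex of the two partners.

Where does O3 stand relative to C4 and C10? 3% into the stretch of the path in which the bonds change, the electronic energy at B3LYP-D3(BJ)/def2-SVP in the gas phase stands at 10.3 kcal/mol above the complex of the two partners; C4-O3 is 2.33 Å long (bond order 0.07), C10-O3 is 2.58 Å long (0.05), H3-O2 is 1.79 Å long (0.08), O3-H3 is 0.99 Å long (0.77), O3-O1 is 1.51 Å long (0.88).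

Where does the transition state lie? The transition state lies at 31% of the stretch of the path in which the bonds change. How far have the bonds come there? Judged by how far the bond changes have come, the transition state is early. And how high is that point? The calculation gives a 17.0 kcal/mol barrier in electronic energy above the complex of the two partners at B3LYP-D3(BJ)/def2-SVP in the gas phase. The same geometry, taken to a second check, gives a 25.5 kcal/mol barrier in electronic energy above the complex of the two partners at ωB97M-V/def2-TZVP//B3LYP-D3(BJ)/def2-SVP in the gas phase.

Which of the two new carbon-oxygen bonds has come further at the transition state? At the transition state, C4-O3 is further along than C10-O3. And O3-O1, which breaks, set against C10-O3? O3-O1 is further along than C10-O3 at the transition state. What about the transfer of H3: how do H3-O2 and O3-H3 stand there? H3-O2 and O3-H3 are about equally far along at the transition state.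

Do C4-O3 and C10-O3 change together or one after the other? Along the path C4-O3 changes before C10-O3. Do H3-O2 and O3-H3 keep pace along the path? Along the path H3-O2 and O3-H3 change together. And O3-O1 set against O3-H3? Along the path O3-O1 changes before O3-H3. Along the path the bonds change in one stage.

How long is O3-O1 further along the path, and what has become of C4-O3? 49% into the stretch of the path in which the bonds change, the electronic energy at B3LYP-D3(BJ)/def2-SVP in the gas phase stands at 12.1 kcal/mol above the complex of the two partners; C4-O3 is 1.73 Å long (bond order 0.64), C10-O3 is 2.16 Å long (0.30), H3-O2 is 1.68 Å long (0.15), O3-H3 is 1.02 Å long (0.71), O3-O1 is 2.02 Å long (0.26). The point at 49% of that stretch is not the path's end: its energy stands 71.9 kcal/mol above the minimum at the product end of the path. The reaction as a whole comes to a -59.8 kcal/mol reaction energy in electronic energy between the minima at the two ends of the path at B3LYP-D3(BJ)/def2-SVP in the gas phase.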